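What is the barrier of the step `C[O:1][C:5][CH2:3]c1ccc(C#N)cc1>>C[O:1]/[CH:5]=[CH:3]/c1ccc(C#N)cc1`, and which numbers can be quoted for its one saddle point?

The bond H3-C3 breaks and the bond H3-C5 forms. The step drawn here, read from left to right, is a 1,2-shift of hydrogen in a singlet carbene. In the reactant, C5 is bonded to O1 and C3 and carries no hydrogen, while C3 carries H3, a second hydrogen and a benzene ring with a cyano group at the para position. In the product, the former H3 is bonded to C5 and C3-C5 rises to a double bond, with the methoxy group still on C5 and the ring still on C3. One hydrogen changes its partner, and the questions are plain. How high does the saddle point stand above the reactant end of the path? How far does that height move from one kind of energy to the next, and in which direction?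

Unless something else is named, an energy here is an electronic energy at ωB97M-V/def2-TZVP on geometries from B3LYP-D3(BJ)/def2-SVP in the gas phase, and a barrier is counted from the minimum at the reactant end of the path. On that footing the step has a barrier of 20.9 kcal/mol in electronic energy above the minimum at the reactant end of the path at ωB97M-V/def2-TZVP//B3LYP-D3(BJ)/def2-SVP in the gas phase.

The first term to bring in belongs to the vibrations. Zero-point energy is the vibrational energy that every molecule retains in its lowest vibrational state. Once that term enters, the step has a barrier of 19.1 kcal/mol in electronic energy with zero-point energy above the minimum at the reactant end of the path at ωB97M-V/def2-TZVP//B3LYP-D3(BJ)/def2-SVP in the gas phase. As a correction, going from electronic energy to electronic energy with zero-point energy at B3LYP-D3(BJ)/def2-SVP in the gas phase lowers the barrier, counted from the minimum at the reactant end of the path, by 1.8 kcal/mol.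

Enthalpy is the next kind, and the calculation arrives at a barrier of 18.8 kcal/mol in enthalpy above the minimum at the reactant end of the path at ωB97M-V/def2-TZVP//B3LYP-D3(BJ)/def2-SVP in the gas phase. Seen as a correction of its own, going from electronic energy to enthalpy at B3LYP-D3(BJ)/def2-SVP in the gas phase lowers the barrier, counted from the minimum at the reactant end of the path, by 2.1 kcal/mol.

Free energy comes next, to begin with every mode harmonic. The saddle point then has a barrier of 20.0 kcal/mol in free energy (harmonic, 1 atm) above the minimum at the reactant end of the path at ωB97M-V/def2-TZVP//B3LYP-D3(BJ)/def2-SVP in the gas phase. Measured from the bare electronic energy, going from electronic energy to free energy (harmonic, 1 atm) at B3LYP-D3(BJ)/def2-SVP in the gas phase moves the barrier, counted from the minimum at the reactant end of the path, by 0.9 kcal/mol, which counts as about the same.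

What happens when the low modes are handled in another way? With that treatment, the step has a barrier of 19.5 kcal/mol in free energy (low modes after Grimme, 1 atm) above the minimum at the reactant end of the path at ωB97M-V/def2-TZVP//B3LYP-D3(BJ)/def2-SVP in the gas phase. Seen as a correction, going from electronic energy to free energy (low modes after Grimme, 1 atm) at B3LYP-D3(BJ)/def2-SVP in the gas phase lowers the barrier, counted from the minimum at the reactant end of the path, by 1.4 kcal/mol.

One setting remains, the standard state. Does its choice move these free energies? For the harmonic treatment, the step has a barrier of 20.0 kcal/mol in free energy (harmonic, 1 M) above the minimum at the reactant end of the path at ωB97M-V/def2-TZVP//B3LYP-D3(BJ)/def2-SVP in the gas phase. For the treatment of the low modes, the calculation arrives at a barrier of 19.5 kcal/mol in free energy (low modes after Grimme, 1 M) above the minimum at the reactant end of the path at ωB97M-V/def2-TZVP//B3LYP-D3(BJ)/def2-SVP in the gas phase.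

Where does the step lead once the former H3 is bonded to C5? The step has a reaction energy in electronic energy between the minima at the two ends of the path at ωB97M-V/def2-TZVP//B3LYP-D3(BJ)/def2-SVP in the gas phase that comes to -50.1 kcal/mol. The path has a reaction energy in electronic energy between the minima at the two ends of the path at B3LYP-D3(BJ)/def2-SVP in the gas phase that comes to -55.9 kcal/mol.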